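`CC/[N:7]=[C:1](\C)[N:9](C(C)C)[C:6](C)=O>>CC[N:7](/[C:1](C)=[N:9]/C(C)C)[C:6](C)=O`

`CC/[N:7]=[C:1](\C)[N:9](c1ccco1)[C:6](C)=O>>CC[N:7](/[C:1](C)=[N:9]/c1ccco1)[C:6](C)=O`

One class holds both reactions shown: taken from left to right as drawn, either one is a 1,3-shift of an acyl group between the two nitrogens of an amidine.

The isopropyl member and the 2-furyl member share one frame: a chain of three atoms, N7, C1 and N9, with a methyl group on C1, an ethyl group on N7 and an acetyl group whose carbonyl carbon is C6. On the left-hand side of each reaction stands an amidine with N7 as its doubly bonded nitrogen, carrying the ethyl group alone, and N9 as its singly bonded nitrogen, carrying the acetyl group and the varied group. On the right-hand side stands the isomer with those roles exchanged: N7 holds the ethyl and the acetyl group, and N9 is the doubly bonded nitrogen with one substituent besides C1. The right-hand side has a new bond, C6-N7, that the left-hand side lacks; C6-N9 is lost. In the same step N9-C1 rises to a double bond and C1-N7 drops to a single bond. The one changed group is the substituent on N9: an isopropyl group in the isopropyl member, and in the 2-furyl member a five-membered ring with one oxygen, joined through the ring carbon next to that oxygen. On both sides of each reaction that group stands directly on N9, an atom whose bonds change.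

Structures are not part of the comparison: reactants and products are the gas-phase ones in both media; the level B3LYP-D3(BJ)/def2-SVP and electronic energy are common to the four reaction energies; lower means more negative or less positive, and a lower member is named only where the two differ by more than 1.0 kcal/mol; for both members the reaction energy is taken between the reactant and the product, each at its lowest located minimum, right-hand side less left-hand side.

The isopropyl member's reaction energy in the gas phase amounts to -3.6 kcal/mol, the 2-furyl member's to -8.0 kcal/mol, so that the 2-furyl member lies 4.4 kcal/mol lower.

The reaction energies in a conductor-like polarizable continuum model of acetonitrile are -2.0 kcal/mol (the isopropyl member) and -7.3 kcal/mol (the 2-furyl member): a difference of 5.3 kcal/mol, and the 2-furyl member lies lower.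

The difference, the 2-furyl member's reaction energy less the isopropyl member's, is itself a reaction energy: that of a formal exchange, the 2-furyl member's reaction run forwards and the isopropyl member's run backwards.

As the medium changes, the isopropyl member's reaction energy shifts by +1.6 kcal/mol, the 2-furyl member's by +0.7 kcal/mol; that takes the difference from -4.4 kcal/mol to -5.3 kcal/mol: a change of 0.9 kcal/mol.

For 68 pairs from 62 reactions of the class, one reaction energy shifts by 0.3 kcal/mol and a pair's difference by 0.6 kcal/mol (median sizes); in eight pairs out of ten the difference changes by 1.2 kcal/mol at most; a lower member is named in the gas phase in 41 pairs; in the conductor-like model of acetonitrile that member stays lower in 36, gives way in none, and the call is too close in 5; this pair is part of that count.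

On a further pair from this class, take the difference as it stands in the gas phase and use that value in the conductor-like model of acetonitrile: eight pairs out of ten stay within 1.2 kcal/mol; the ranking is kept in 36 of 41 ranked pairs; single reaction energies are shifted no more than differences in this class: 0.3 kcal/mol against 0.6 kcal/mol in the median; the accuracy of the continuum model is not what these counts test.

For this pair the rule is off by 0.9 kcal/mol, a miss within the 1.2 kcal/mol that covers eight pairs in ten; the ranking is the same both times: the 2-furyl member lies lower in the gas phase and in the conductor-like model of acetonitrile.

How often such an estimate holds was counted on some computed cases of the class; for further cases it may hold less often.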